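We begin with what the drawing gives us: `CN(C)C(=O)[CH:4]=[N+:9]=[N-:1].FC(F)C[C:8]#[CH:5]>>CN(C)C(=O)[C@@H:4]1[N:9]=[N:1][CH:5]=[C:8]1CC(F)F`. The dimethylamide group sits on C4, the carbon end of the diazo compound `CN(C)C(=O)[CH:4]=[N+:9]=[N-:1]`, and a methylene sits on C8, the inner carbon of the alkyne `[CH:5]#[C:8]CC(F)F`. C5 at the end of the alkyne bears its hydrogen. Two bonds must form, C4-C8 and N1-C5, and the drawn product closes a five-membered ring through N9 and N1.

The one change lies beyond that methylene. In the difluoromethyl member the methylene carries a carbon with two fluorines and a hydrogen. In the trifluoromethyl member, `[CH:5]#[C:8]CC(F)(F)F`, that carbon has three fluorines. The varied carbon is thus one methylene removed from C8, and it is attached to no atom that gains a bond.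

The forecaster reasoned that neither group was conjugated with the triple bond and that its influence would be purely inductive. The methylene should damp that influence. The trifluoromethyl group should pull electron density somewhat more strongly and should make C8 a little more electrophilic. That should help C4-C8 form and should shave a small amount off the barrier. The forecaster expected the trifluoromethyl member to have the marginally lower barrier. It expected the two barriers to be about the same, with a marginal gap in that direction.

Unless the sentence names something else, read every energy as electronic energy at ωB97M-V/def2-TZVP on geometries from B3LYP-D3(BJ)/def2-SVP in the gas phase and every barrier as measured from the separated molecules. The blind forecast that the two barriers would come out about the same does not hold: the barrier in electronic energy above the separated molecules at ωB97M-V/def2-TZVP//B3LYP-D3(BJ)/def2-SVP in the gas phase for the trifluoromethyl member, 19.1 kcal/mol, is lower than that for the difluoromethyl member, 21.0 kcal/mol. On the size of the gap, the blind forecast of 0.5 kcal/mol for the gap between the two barriers in electronic energy above the separated molecules at ωB97M-V/def2-TZVP//B3LYP-D3(BJ)/def2-SVP in the gas phase came out 1.4 kcal/mol too small. Stated from one member to the other, the barrier in electronic energy above the separated molecules at ωB97M-V/def2-TZVP//B3LYP-D3(BJ)/def2-SVP in the gas phase of the difluoromethyl member lies 1.9 kcal/mol above that of the trifluoromethyl member.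

Now we go to the two saddle points and take the bonds one at a time. The methylene carrying the varied group stands on C8. The next bond to ask about is C4-C8, and then N1-C5 at the other end of the forming ring. The difluoromethyl member shows C4-C8 at 2.27 Å and N1-C5 at 2.20 Å at the transition state of the difluoromethyl member. The trifluoromethyl member shows C4-C8 at 2.27 Å and N1-C5 at 2.24 Å at the transition state of the trifluoromethyl member. Side by side, N1-C5 at the transition state of the difluoromethyl member, 2.20 Å, is shorter than that bond at the transition state of the trifluoromethyl member, 2.24 Å.

How far has each new bond come? By bond order is meant the Wiberg bond order in the IAO basis, at B3LYP-D3(BJ)/def2-SVP. The two members are about the same in the C4-C8 distance, the share of its change in bond order that C4-C8 has made and the share of its change in bond order that N1-C5 has made, all at the transition state. Looking inside one member, at the transition state of the difluoromethyl member, C4-C8 and N1-C5 are about equally far along. And where on the path do the saddle points stand? The transition state is early in both members.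

Where does the step end? Once the ring is closed, the reaction energy in electronic energy between the separate, relaxed molecules of the two sides at ωB97M-V/def2-TZVP//B3LYP-D3(BJ)/def2-SVP in the gas phase for the trifluoromethyl member, -53.5 kcal/mol, and that for the difluoromethyl member, -52.9 kcal/mol, are about the same. Back to the two barriers for a last look, the barrier in electronic energy above the separated molecules at B3LYP-D3(BJ)/def2-SVP in the gas phase for the difluoromethyl member, 14.0 kcal/mol, is higher than that for the trifluoromethyl member, 12.6 kcal/mol.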